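Which bonds change in the step `CC(O)(C[CH:7](C)O)[C:8](C)=[O:4]>>CC1(O)C[C:7](C)(O)[C:8]1(C)[OH:4]`, and what barrier does this step have in two kinds of calculation? The reactant `C[C:8](=[O:4])C(C)(O)C[CH:7](C)O` is an open-chain ketone with two hydroxyl groups. C8 is the carbonyl carbon: it is double-bonded to O4 and carries a methyl group. Its other neighbour is a quaternary carbon with a methyl group and a hydroxyl group of its own. C7 is a secondary alcohol carbon, and it bears a methyl group, a hydroxyl group and the hydrogen H7. A methylene group links C7 to the quaternary carbon. Its class: steps of two public data sets, computed anew, in which bonds between the same elements form, break and change their order in the same pattern.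

C7 and C8 stand apart by two carbons of the chain, the methylene carbon and the quaternary carbon. The step is intramolecular: one molecule goes in and one comes out. C7-C8 forms, joining the two atoms directly, and C7-H7 breaks in the same step. H7 goes over to the carbonyl oxygen, where O4-H7 forms, and C8-O4 drops to a single bond. At the saddle point the reacting atoms C7, C8, O4 and H7 form a ring of four atoms. The hydroxyl groups on C7 and on the quaternary carbon keep their bonds, and so do the methyl groups. The product `CC1(O)C[C:7](C)(O)[C:8]1(C)[OH:4]` has a new ring of four carbons: C7, C8, the methylene carbon and the quaternary carbon. C8 now bears a hydroxyl group made of O4 and the former H7 beside its methyl group, and C7 bears its methyl and hydroxyl groups with no hydrogen left.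

Geometries from B3LYP-D3(BJ)/def2-SVP; on them electronic energies in the gas phase, barriers from the minimum at the reactant end of the path. 87.1 kcal/mol at B3LYP/def2-SVP, 85.6 kcal/mol at B3LYP-D3(BJ)/def2-SVP: this step's barrier moves by -1.5 kcal/mol between the two. Eight of ten of the 95 steps of its class computed alike show a move between -1.4 kcal/mol and 0.0 kcal/mol, with a median of -0.5 kcal/mol: this step lies under the lower end of that span. The class's median move, -0.5 kcal/mol, is small: what counts on a next step of this class computed alike is the allowance: the barrier at B3LYP/def2-SVP with the median added came within 0.9 kcal/mol of the barrier at B3LYP-D3(BJ)/def2-SVP in eight of ten or more of these steps. This step's own sum, 86.6 kcal/mol, misses its barrier at B3LYP-D3(BJ)/def2-SVP by 1.0 kcal/mol: more than the allowance; with nothing added the two barriers lie 1.5 kcal/mol apart; this step is itself among the 95 steps counted.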